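`[CuH:4]<-1<-2(<-[CH:3](=[CH2:2]2)[C@H](c2ccc(OC)cc2OC)/C=C/c2ccc(cc2Cl)Cl)<-[P](C(C)C)(CC[P]1(C(C)C)C(C)C)C(C)C`

Around copper Cu4 sit two phosphorus atoms, the hydrogen H4, and the alkene carbons C2 and C3, held side-on. The step under discussion is this one: `[CuH:4]<-1<-2(<-[CH:3](=[CH2:2]2)[C@H](c2ccc(OC)cc2OC)/C=C/c2ccc(cc2Cl)Cl)<-[P](C(C)C)(CC[P]1(C(C)C)C(C)C)C(C)C>>[Cu:4]<-1([CH2:2][CH2:3][C@H](c2ccc(OC)cc2OC)/C=C/c2c(cc(Cl)cc2)Cl)<-[P](C(C)C)(C(C)C)CC[P]1(C(C)C)C(C)C`. In the starting complex Cu4 carries bis(diisopropylphosphino)ethane. The chelate ring contains copper, both phosphorus atoms and the two carbons of the bridge, and has five members. On the alkene, C2 is a terminal methylene carbon, while C3 carries one hydrogen and a stereogenic carbon. That stereogenic carbon bears an aryl ring with two methoxy groups and a second alkene, which ends in an aryl ring with two chlorine atoms.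

The step is an insertion of an alkene into a copper-hydrogen bond that leaves copper on the end carbon. In the drawing C3-H4 forms, and Cu4-H4 and Cu4-C3 break. In the end structure C3 is a saturated carbon, and its large substituent is carried through intact. Behind structures and energies stands OrbMol v2 (a neural network potential); the potential was trained to reproduce ωB97M-V/def2-TZVPD, and a small network, taught at that level on copper hydride insertions that leave copper on the inner carbon and on like steps at other metals, but on none that leave copper on the end carbon, corrected both geometries and energies.

The drawing leaves several matters open. Which end of the alkene takes copper, and was that choice tested? The direction of addition was set by the drawing and not found by the calculation, and the direction that puts Cu4 on C3 is not covered here. Was the second alkene offered to the copper hydride as well? No other reactive group of the molecule was tested. Which spin state was assigned to the structures? The complex was treated as a singlet at all three points.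

The account now follows the path from the reactant form onward. How far has H4 travelled towards C3 at the transition state? C3-H4 is 1.68 Å at the saddle point. Has H4 begun to leave copper by then? Cu4-H4 is 1.60 Å both in the reactant form and at the transition state. What happens to the hold of copper on C3? Cu4-C3 is 2.17 Å in the reactant form and 2.09 Å in the transition state. How does the alkene link itself respond? C3-C2 runs from 1.36 Å in the reactant form to 1.42 Å at the saddle. What can be said of the product form? No bond lengths are quoted for the end, as too few were checked.

What remains is the energy of the path, first upward and then downward. Barriers count from the first minimum, in gas-phase electronic energy. The step passes over a 10.7 kcal/mol barrier. The barrier rests on a single initial conformer. How far down does the path then lead? The second minimum sits 15.8 kcal/mol below the first. From the product form, the path back requires 26.5 kcal/mol for the reverse step. Zero-point energy is not part of the electronic energies, and a hydrogen moves in this step. What of the steps around this one? The earlier and later steps of the cycle were not computed.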